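`O[CH:10]1C[C:12](=[O:1])C1>>O[C-:10]1C[C+:12]([OH:1])C1` is the first reaction and `[H]/[N:9]=[C:2](/[CH:15]=[CH:13]\[N:4]=[CH2:14])[NH2:7]>>[H]/[N:9]=[C-:2]/[CH:15]=[CH:13]\[N+:4](=[CH2:14])[NH2:7]` is the second reaction. Both are rearrangements inside one molecule.

The first reaction, then. What goes in is `O[CH:10]1C[C:12](=[O:1])C1`. The skeleton is a ring of four carbons with two oxygen functions on it. C12 is the ketone carbon, double-bonded to O1. C10 carries a hydroxyl group and the hydrogen H10. The other two ring members are methylene groups, and each of them is joined to both C10 and C12. C10 and C12 themselves share no bond. Counting off the drawing, the molecule has six bonds to hydrogen: one on the hydroxyl oxygen, one on C10, four on the two methylene groups.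

Now the changes. C10-H10 breaks. O1-H10 forms. C12-O1 drops to a single bond. In words: one hydrogen leaves a ring carbon and ends up on the ketone oxygen at the opposite ring carbon. What comes out is `O[C-:10]1C[C+:12]([OH:1])C1`. The ring is still there with all its carbons. The product bears two hydroxyl groups, the one on C10 that was there all along and a new one on C12. C10 has given up H10 and is drawn with a formal negative charge. C12 has single bonds only and is drawn with a formal positive charge. The ketone is gone, and the molecule as a whole stays neutral. What does it cost to carry H10 from C10 to O1?

The level is ωB97M-V/def2-TZVP on geometries from B3LYP-D3(BJ)/def2-SVP in the gas phase throughout; each barrier is counted from the minimum at the reactant end of the path. Temperature 298.15 K; zero-point and thermal terms from a frequency calculation at B3LYP-D3(BJ)/def2-SVP. For the first reaction, in kcal/mol: 88.8 in electronic energy, 85.6 with zero-point energy, 85.2 as an enthalpy, 86.4 as a free energy (harmonic, 1 atm), 86.2 as a free energy (low modes after Grimme, 1 M).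

The second reaction. What goes in is `[H]/[N:9]=[C:2](/[CH:15]=[CH:13]\[N:4]=[CH2:14])[NH2:7]`. It is an open chain of four carbons and three nitrogens. C2 has three neighbours: the imine nitrogen N9, double-bonded to it and carrying one hydrogen; the amino nitrogen N7 with its two hydrogens; and the carbon C15. C15 is double-bonded to C13, and each of these two carbons carries one hydrogen. C13 is joined to N4, and N4 is double-bonded to the terminal methylene carbon C14. Seven bonds to hydrogen here: one on N9, two on N7, one on C15, one on C13, two on C14.

The changes as drawn are two. C2-N7 breaks. N7-N4 forms. The amino group travels whole, both hydrogens still on it, from the carbon C2 to the nitrogen N4 further down the chain. What comes out is `[H]/[N:9]=[C-:2]/[CH:15]=[CH:13]\[N+:4](=[CH2:14])[NH2:7]`. N4 now has three neighbours, C13, C14 and N7, keeps its double bond to C14, and is drawn with a formal positive charge. C2 is left with N9 and C15 and is drawn with a formal negative charge. New at the end is a nitrogen-nitrogen single bond. The three double bonds stand in the same places on both sides of the arrow, and all seven hydrogens stay on the atoms that held them at the start.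

From electronic energy to free energy, the second reaction's barrier in kcal/mol reads 92.6 (electronic energy), 90.4 (zero-point energy added), 90.0 (enthalpy), 91.1 (free energy, harmonic, 1 atm), 90.9 (free energy, low modes after Grimme, 1 M). Moving the standard state from 1 atm to 1 M leaves both free-energy barriers as they are: in each reaction one species goes in and one saddle point comes out. Apart from the standard state, the last step moves the first reaction's barrier by -0.2 and the second's by -0.2 kcal/mol: the low modes' treatment after Grimme.

Side by side, off the drawings alone. Alike: each reactant is neutral and drawn free of formal charges, and each product is drawn with a negative carbon and a positive atom elsewhere in the same molecule. In each case one bond breaks and one forms, and the thing that moves goes between two atoms that are not bonded to each other. Different: a ring against an open chain; oxygen functions against nitrogen functions; a positive carbon against a positive nitrogen; a double bond that is drawn single at the end against a chain whose double bonds are all drawn where they were. And the traveller itself differs, a single hydrogen in one drawing, an amino group of three atoms in the other.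

Sorting the pair by what moves and by how many molecules take part, one or more of the bonds that form or break in the first reaction end at a hydrogen atom, in the second reaction none does; both start from one molecule and end as one. With a single hydrogen on the move in one drawing and a whole amino group in the other, adding zero-point energy moves the first reaction's barrier by -3.2 and the second reaction's by -2.2 kcal/mol: the first reaction's step is the lower by 1.0 kcal/mol. Going back to the bonds to hydrogen counted off the two reactants, above 2,500 cm-1 the first reaction has six modes in the reactant and five at the saddle point, the second seven and seven; in both the first count equals the number of bonds to hydrogen atoms; the first reaction has one such mode fewer at its saddle point and one bond to hydrogen that breaks, C10-H10; the second reaction has none fewer and none that breaks. Taking the bonds to hydrogen apart from the rest of each molecule, the first reaction's zero-point step has -4.1 from the modes above 2,500 cm-1 and +0.9 kcal/mol from all other modes together, the second's +0.2 and -2.4 kcal/mol: the part of the modes above 2,500 cm-1 is the lower in the first reaction, by 4.3 kcal/mol. For the hydrogen shift placed beside the amino shift, in this pair, as in 79 of 100 of its kind, the lower zero-point step is that of the reaction with a hydrogen among the atoms whose bonds form or break. The modes above 2,500 cm-1 are the stretches of the bonds to hydrogen; in the first reaction the hydrogen whose bond breaks has no such stretch at the saddle point, and that stretch's zero-point energy comes off the barrier. The move of H10 from C10 to O1 is a carbon-to-oxygen hydrogen transfer within one molecule, and -3.2 kcal/mol is the first reaction's zero-point step; the 345 reactions from one molecule, where a hydrogen goes from carbon to oxygen, have a median of -4.1, with the first tenth at -5.2 and the last at -2.9 kcal/mol: it lies between the two tenths. Amino migration from C2 to N4 leaves every hydrogen on its own atom, and -2.2 kcal/mol is the second reaction's zero-point step; the 5,257 reactions from one molecule with no hydrogen among the atoms whose bonds form or break have a median of -1.9, with the first tenth at -3.3 and the last at -0.8 kcal/mol: it lies between the two tenths. Putting ring and chain next to each other once again, counted as the first reaction's barrier less the second's, the gap is -3.8 kcal/mol in electronic energy and -4.7 kcal/mol in free energy (low modes after Grimme, 1 M): it has moved by no more than 1.0 kcal/mol.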